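`CC[C:6](=[O:7])[SiH3:3]`

Which bonds have to be made and broken among Si3, C6 and O7 in `CC[C:6](=[O:7])[SiH3:3]>>CC[C:6][O:7][SiH3:3]`? As drawn, from left to right, this step is a 1,2-shift of silicon from carbon to oxygen in an acylsilane.

Let us work this out from the drawing, and begin with the reactant. What do you see in `CC[C:6](=[O:7])[SiH3:3]`? You see a chain of three carbons with a silyl group on its end carbon. That end carbon is C6, the carbonyl carbon. It has three neighbours: the ethyl group, Si3 and O7. Its bond to O7 is drawn double. Si3 carries C6 and three hydrogens. O7 has C6 as its one neighbour, so Si3 and O7 are both attached to C6 and are not yet bonded to each other.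

What has to change? You can read three changes off the labels. Si3-O7 forms, a new bond between two atoms that share no bond in the reactant. Si3-C6 breaks. C6-O7 drops to a single bond.

What about the rest of the molecule? The ethyl group stays on C6 on both sides of the arrow, and the three hydrogens stay on Si3. Does anything enter or leave? Count the atoms on each side and you find that one molecule goes in and one comes out. Are any formal charges drawn? None appear on either side.

So what is new in `CC[C:6][O:7][SiH3:3]`? O7 now bridges Si3 and C6, and Si3 bears O7 and its three hydrogens. C6 now bears two bonds, one to the ethyl group and one to O7.

In this class one molecule passes through the saddle point; level, geometries and harmonic frequencies: B3LYP-D3(BJ)/def2-SVP, gas phase; both barriers count from the reactant at its lowest located minimum. Zero-point energy is what a molecule's vibrations keep at absolute zero; a barrier takes in its change from starting point to saddle point. The barrier goes from 37.0 kcal/mol in electronic energy to 36.4 kcal/mol with zero-point energy: by -0.6 kcal/mol. Over 81 counted reactions of the class: a median of -0.7 kcal/mol, -1.1 kcal/mol to -0.4 kcal/mol for four in five. Among these reactions a correction of -0.7 kcal/mol brought the electronic barrier to the one with zero-point energy, within a margin of 0.4 kcal/mol, in at least four cases in five. Here: 36.3 kcal/mol with the median correction, 36.4 kcal/mol by the calculation: 0.1 kcal/mol apart, inside the margin. B3LYP-D3(BJ)/def2-SVP puts this step's electronic barrier too high: on the same geometries ωB97M-V/def2-TZVP gives 29.7 kcal/mol.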